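Read the reaction with me, and start with the groups on the reacting atoms: `C[C:6](C)=[S+:1][O-:7].CO/[CH:4]=[CH:5]/C=O>>CO[C@H:4]1[O:7][S:1][C:6](C)(C)[C@@H:5]1C=O`. On the left, C6 carries two methyl groups and is drawn double-bonded to S1, which bears the formal plus charge. O7 is attached to S1 and bears the formal minus charge. In the other molecule, C4 and C5 share a double bond. C4 carries a methoxy group and a hydrogen, while C5 carries a formyl group and a hydrogen.

What stands on the right? A ring of five atoms. Go round it with me: C4 is joined to O7, O7 to S1, S1 to C6, C6 to C5, and C5 back to C4. The methoxy group is still on C4, the formyl group is still on C5, and both methyl groups are still on C6. The drawing of this ring has no formal charges left on S1 or O7.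

As drawn, from left to right, this step is a 1,3-dipolar cycloaddition of a sulfine (a thiocarbonyl oxide) to an alkene.

Which bonds must change, then? Two bonds form: C6-C5 and O7-C4. C6-S1 drops to a single bond. C5-C4 drops to a single bond as well.

That leaves you with some open questions. Where on the path does the transition state lie? How high is it? And do the two new bonds change together, or one after the other?

You need two conventions for what comes next. Barriers are counted from the complex of the two partners; unless something else is named they are given in electronic energy, in the gas phase, at B3LYP-D3(BJ)/def2-SVP. The charges are IAO charges and the bond orders are of Wiberg's kind, in the IAO basis.

Now walk along the path from the reactant end. Where is the top of the climb? The transition state comes at 47% of the stretch of the path in which the bonds change, and judged by how far the bond changes have come, the transition state is early.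

Stay at the top and look at the atoms that are to be joined, C6 with C5 and O7 with C4. 47% into the stretch of the path in which the bonds change, the electronic energy at B3LYP-D3(BJ)/def2-SVP in the gas phase stands at 18.8 kcal/mol above the complex of the two partners; C6-C5 is 2.24 Å long (bond order 0.36), O7-C4 is 2.02 Å long (0.37).

How high is this saddle point, then? The calculation gives a barrier of 18.8 kcal/mol in electronic energy above the complex of the two partners at B3LYP-D3(BJ)/def2-SVP in the gas phase. Beside it stands a barrier of 25.7 kcal/mol in electronic energy above the complex of the two partners at ωB97M-V/def2-TZVP//B3LYP-D3(BJ)/def2-SVP in the gas phase.

How many stages does the path have? The path has a single stage.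

And what about the two new bonds: do they move one at a time? Along the path C6-C5 and O7-C4 change together.

Go on along the path now, and look at C6-C5 and O7-C4 once more. 97% into the stretch of the path in which the bonds change, the electronic energy at B3LYP-D3(BJ)/def2-SVP in the gas phase stands at 12.6 kcal/mol below the complex of the two partners; C6-C5 is 1.67 Å long (bond order 0.90), O7-C4 is 1.50 Å long (0.88).

The point at 97% of that stretch is not the path's end: its energy stands 8.8 kcal/mol above the minimum at the product end of the path. For the whole step, the calculation finds a reaction energy of -21.4 kcal/mol in electronic energy between the minima at the two ends of the path at B3LYP-D3(BJ)/def2-SVP in the gas phase.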